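`COC(=O)[N-:5]/[N+:2](C)=[N:7]/C.C[C:1]#[C:3]C(F)F`

Start with the ring of five atoms in which the bonds change: N5, N2 and N7 from one molecule, C1 and C3 from the other. Here is the step as drawn: `COC(=O)[N-:5]/[N+:2](C)=[N:7]/C.C[C:1]#[C:3]C(F)F>>COC(=O)[N:5]1[N:2](C)[N:7](C)[C:1](C)=[C:3]1C(F)F`. The step drawn here, read from left to right, is a 1,3-dipolar cycloaddition of an azimine to an alkyne.

Now read the two partners. What does `C/[N:7]=[N+:2](\C)[N-:5]C(=O)OC` bring? A chain of three nitrogen atoms. N5, at one end, carries the ester group and a formal negative charge. N2, in the middle, carries a methyl group and a formal positive charge. N7, at the other end, carries a methyl group and is joined to N2 by a double bond. And what does `C[C:1]#[C:3]C(F)F` bring? A triple bond between C1 and C3, with a methyl group on C1 and a difluoromethyl group on C3.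

Which atoms end up joined? Read the drawn product, `COC(=O)[N:5]1[C:3](C(F)F)=[C:1](C)[N:7](C)[N:2]1C`. N7-C1 is a new bond, and so is N5-C3. Two bonds form, then, and between them they close the ring. C1-C3 drops to a double bond, and N7-N2 drops to a single bond. The formal charges on N5 and N2 are gone from the drawing.

That leaves you with some open questions. Where on the path does the transition state lie? How high is the barrier? And do the two new bonds change together or one after the other?

Before we walk the path, take in the conventions. Note that barriers are counted from the complex of the two partners; unless something else is named they are given in electronic energy, in the gas phase, at B3LYP-D3(BJ)/def2-SVP. Note too that bond orders are Wiberg bond orders in the IAO basis.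

What should you watch on the way? Two pairs of atoms, N7 with C1 and N5 with C3, and for each pair the distance and the bond order. Here is where they stand on the climb. At 24% of the stretch of the path in which the bonds change the electronic energy at B3LYP-D3(BJ)/def2-SVP in the gas phase is 13.4 kcal/mol above the complex of the two partners, with N7-C1 at 2.44 Å (bond order 0.13), N5-C3 at 2.35 Å (0.14).

Now to the top of the climb. Where does it lie? The transition state comes at 47% of the stretch of the path in which the bonds change, and judged by how far the bond changes have come, the transition state is early. And how high is it? The calculation gives a barrier of 16.5 kcal/mol in electronic energy above the complex of the two partners at B3LYP-D3(BJ)/def2-SVP in the gas phase. Beside it stands a barrier of 20.3 kcal/mol in electronic energy above the complex of the two partners at ωB97M-V/def2-TZVP//B3LYP-D3(BJ)/def2-SVP in the gas phase.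

What about the two new bonds at that point? At the transition state, N5-C3 and N7-C1 are about equally far along. Does that pairing last along the whole path? Along the path N7-C1 and N5-C3 change together. And where does each of them reach its midpoint? N7-C1 is half changed at 61% of the stretch of the path in which the bonds change, and N5-C3 is half changed at 62% of that stretch. How many stages does the path have, then? The path has a single stage.

Go past the transition state now, and look at the same two pairs of atoms once more. At 98% of the stretch of the path in which the bonds change the electronic energy at B3LYP-D3(BJ)/def2-SVP in the gas phase is 24.4 kcal/mol below the complex of the two partners, with N7-C1 at 1.51 Å (bond order 1.03), N5-C3 at 1.60 Å (0.91). The point at 98% of that stretch is not the path's end: its energy stands 29.9 kcal/mol above the minimum at the product end of the path. The calculation gives the step a reaction energy of -54.3 kcal/mol in electronic energy between the minima at the two ends of the path at B3LYP-D3(BJ)/def2-SVP in the gas phase.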